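Note to self, drawing first: `c1(CNCc2[c:2](nc3c(c2)cccc3)[Cl:4])ccccc1.[n-:5]1cccc1>>[Cl-:4].c12c(cccc2)n[c:2](c(CNCc2ccccc2)c1)-[n:5]1cccc1`. C2 carries Cl4 and sits right next to the ring nitrogen of the fused bicyclic system. Its other ring neighbour bears the benzylaminomethyl group. N5 is the nitrogen of the pyrrolide and carries the negative charge. In the product, C2 bears N5 in place of Cl4, and Cl4 has left as chloride. So two bonds change: C2-N5 forms and Cl4-C2 breaks.

The change drawn is an attack by an anion at an aromatic carbon that carries a halogen.

What would one expect from the structures alone? The forecaster reasoned that the ring nitrogen would take up negative charge as the pyrrolide added. The forecaster thought that chloride would be a good leaving group. It judged a stable addition adduct to be unlikely. It assumed one concerted displacement or at most a very shallow addition intermediate. The forecaster argued that the barrier should reflect a real cost because the pyrrolide would have to localize its charge. It expected the partners to give up part of their mutual attraction at the saddle point. The forecaster concluded that the step should release energy and that the transition state should be early to central. It expected the new bond to be clearly longer than in the product and the carbon-chlorine bond to be clearly stretched.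

Now the transition state itself. The optimised structure has 2.07 Å for C2-N5 and 1.80 Å for Cl4-C2 at the transition state. Beside those, the two outer pictures show a Cl4-C2 length of 1.75 Å in the path's first minimum and C2-N5 measuring 1.42 Å at the product end. Taking the forming bond: the blind guess of 1.85 Å for C2-N5 at the saddle ended up 0.22 Å too short. The guess of 2.12 Å for Cl4-C2 was 0.32 Å too long.

How far has each bond changed? The charges and the Wiberg bond orders were taken from GFN2-xTB. On that scale the saddle point has C2-N5 with a bond order of 0.34 at the transition state and Cl4-C2 with a bond order of 0.88.

Which partner gives electrons? The pyrrolide has given up charge at the saddle point, and the substrate has taken up charge at the saddle point.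

How high is the climb? OrbMol v2 (a neural network potential) supplied geometries and energies. The measure is gas-phase free energy (1 atm, 298 K, low modes after Grimme), from the complex of both partners, save where noted. Next comes a barrier of 9.6 kcal/mol. The blind forecast of 16.0 kcal/mol for the barrier turned out 6.4 kcal/mol too high. The barrier rests on a single starting conformer.

And where does the step finish? The calculation gives a reaction energy of -42.6 kcal/mol from the first minimum to the last, where the products lie together as one complex. The potential imitates ωB97M-V in def2-TZVPD. One shift fitted to DFT on related steps lowered the energy of the saddle point by three tenths of a kcal/mol.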